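In `C[Si:5](C)(C)[N:9](c1ccccc1F)[CH:7]=[O:4]>>C[Si:5](C)(C)[O:4]/[CH:7]=[N:9]/c1ccccc1F` one bond has to be made, Si5-O4, and one has to be broken, Si5-N9. As drawn, from left to right, this step is a 1,3-shift of a silyl group from nitrogen to oxygen. The reactant, `C[Si:5](C)(C)[N:9]([CH:7]=[O:4])c1ccccc1F`, is a formamide whose nitrogen carries no hydrogen. N9 has three neighbours: Si5, the formyl carbon C7, and a carbon of a benzene ring. Si5 belongs to a trimethylsilyl group, with three methyl groups and N9 as its four substituents. The ring bears one fluorine, on the carbon next to the one bonded to N9, the ortho position. C7 bears one hydrogen, and it is joined to N9 by a single bond and to O4 by a double bond. O4 has C7 as its one neighbour, and in the reactant O4 and Si5 are not bonded to each other; the atoms N9, C7 and O4 make a chain with silicon at its nitrogen end. Every atom in the drawn reactant is free of formal charge, and the same is true of the drawn product, of which the reactant is an isomer. The methyl groups stay on Si5, the hydrogen stays on C7, and the ring stays on N9; none of these bonds changes. The product, `C[Si:5](C)(C)[O:4]/[CH:7]=[N:9]/c1ccccc1F`, has silicon at the oxygen end of the chain: the new Si5-O4 bond makes O4 the link between Si5 and C7, C7-O4 drops to a single bond, and N9-C7 rises to a double bond, leaving N9 with C7 and the ring as its two neighbours. Both barriers are electronic energies in the gas phase, counted from the reactant at its lowest located minimum, on geometries from B3LYP-D3(BJ)/def2-SVP. This step's barrier reads 20.3 kcal/mol at M06-2X/def2-TZVP and 19.1 kcal/mol at ωB97M-V/def2-TZVP, a move by -1.2 kcal/mol. The class's own record, 92 steps computed alike: a median move of -1.3 kcal/mol, eight of ten from -1.7 kcal/mol to -0.8 kcal/mol: this step lies inside that span. What to allow for on a next step of this class computed alike: 0.5 kcal/mol around the barrier at M06-2X/def2-TZVP with the class's median added, as in eight of ten or more of these steps. For this step the sum is 19.0 kcal/mol and the barrier at ωB97M-V/def2-TZVP 19.1 kcal/mol: 0.1 kcal/mol apart, within the allowance; without the median added the miss is 1.2 kcal/mol; this step is one of the 92 steps counted.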